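The labelled reaction `ON=C1C[O:1][CH2:4]1>>[H][H].O/N=C1/C[O+:1]=[C-:4]1` names the bonds to be made and broken: H4a-H4b forms, and C4-H4a and C4-H4b break. This step is classed by the bonds that change in it: a hydrogen-hydrogen bond forms, two carbon-hydrogen bonds break and a carbon-oxygen single bond becomes a double bond; the other members are steps that start from one molecule, taken from two public data sets and computed anew, that share this pattern. The sorting looks at the changing bonds and at which of them share an atom, at nothing beyond in the molecule; the members hold up to 8 non-hydrogen atoms.

The reactant `ON=C1C[O:1][CH2:4]1` is the oxime of a cyclic ketone, with a four-membered ring of three carbons and one oxygen. The ring oxygen is O1. Its neighbour C4 is a methylene carbon, bonded to O1, to H4a and H4b, and to the ring carbon that carries the oxime group, whose nitrogen bears a hydroxyl group. The second neighbour of O1 is the other methylene carbon, which closes the ring to that same oxime carbon. C4-H4a and C4-H4b share the atom C4, and H4a-H4b links the two hydrogens that C4 gives up. O1-C4 also ends at C4, and it rises to a double bond. The products are dihydrogen, `[H][H]`, and `O/N=C1\[C-:4]=[O+:1]C1`. New in the second product is the double bond between O1 and C4, with a formal positive charge on O1 and a formal negative charge on C4, which now bears no hydrogen. At the saddle point, C4, H4a and H4b form a three-membered ring, and O1 lies outside it.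

In this class one molecule passes through the saddle point; its barriers here are measured from the minimum at the reactant end of the path, at B3LYP-D3(BJ)/def2-SVP, on that level's own geometries and harmonic frequencies, the gas ideal at 1 atm, 298.15 K. A free energy of activation holds more than the electronic barrier: the changes in zero-point energy and thermal enthalpy, and the entropy change times minus the temperature. -6.5 kcal/mol: that is the correction of this step, whose barrier is 87.2 kcal/mol in electronic energy and 80.7 kcal/mol in free energy. One molecule keeps its translation and nearly all its rotation: the entropy term alone comes to -0.2 kcal/mol. Four in five of 64 counted steps of the class show a correction from -7.2 kcal/mol to -6.1 kcal/mol, median -6.5 kcal/mol; this step's correction lies inside that range. To estimate a further step of this class, take 6.5 kcal/mol off its electronic barrier and expect to be within 0.7 kcal/mol, as for at least four in five counted steps. 87.2 kcal/mol less 6.5 kcal/mol leaves 80.7 kcal/mol; computed: 80.7 kcal/mol; the gap, 0.0 kcal/mol, lies inside the margin.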